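I start from what is drawn. The two reactants are `[N-:2]=[N+:8]=[CH:3][C:5](=O)[CH2:9]Cc1ccncc1` and `[N-:2]=[N+:8]=[CH:3][C:5](=O)[CH2:9]CC1CCC1`. C3 is the diazo carbon: it bears N8, and N8 bears N2. C3 sits on the carbonyl carbon C5. C5 also carries the methylene C9. Both reactants share this core. I write the step out for the 4-pyridyl member: `O=[C:5]([CH:3]=[N+:8]=[N-:2])[CH2:9]Cc1ccncc1>>[N:2]#[N:8].O=[C:5]=[CH:3][CH2:9]Cc1ccncc1`. C9-C3 forms. C9-C5 breaks. C3-N8 breaks, and N2 and N8 leave as dinitrogen. N2-N8 rises to a triple bond, C5-C3 rises to a double bond, and the product is a ketene.

Now the change. C9 is joined to a second methylene. That methylene carries the 4-pyridyl ring in one member and the cyclobutyl ring in the other. The changed group sits on no reacting atom, but on a neighbour of one.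

The forecaster reasoned that the barrier would depend on how much electron density C9 could push toward C3 as the dinitrogen left. The forecaster judged that a ring this far off could act only by a weak inductive pull. It expected the 4-pyridyl ring to withdraw mildly and nudge the barrier upward. It expected the cyclobutyl ring to leave C9 much as in a plain alkyl chain. It concluded that the two barriers would be nearly identical, with the cyclobutyl member marginally lower.

Unless something else is named, an energy here is an electronic energy at ωB97M-V/def2-TZVP on geometries from B3LYP-D3(BJ)/def2-SVP in the gas phase, and a barrier is counted from the reactant at its lowest located minimum. The blind forecast that the two barriers would come out about the same does not hold: the barrier in electronic energy above the reactant at its lowest located minimum at ωB97M-V/def2-TZVP//B3LYP-D3(BJ)/def2-SVP in the gas phase for the 4-pyridyl member, 35.2 kcal/mol, is higher than that for the cyclobutyl member, 33.4 kcal/mol. Now the gap between them: the blind forecast of 0.4 kcal/mol for the gap between the two barriers in electronic energy above the reactant at its lowest located minimum at ωB97M-V/def2-TZVP//B3LYP-D3(BJ)/def2-SVP in the gas phase came out 1.4 kcal/mol too small. In the calculation, the barrier in electronic energy above the reactant at its lowest located minimum at ωB97M-V/def2-TZVP//B3LYP-D3(BJ)/def2-SVP in the gas phase of the 4-pyridyl member lies 1.8 kcal/mol above that of the cyclobutyl member.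

Next, each transition state. The methylene next to C9 carries the ring. I go to the two bonds at C9. In the optimised structures, C9-C5 at the transition state of the 4-pyridyl member, 1.60 Å, is shorter than C9-C3, 2.22 Å, and C9-C5 at the transition state of the cyclobutyl member, 1.59 Å, is shorter than C9-C3, 2.23 Å.

I turn to the bond to the leaving nitrogen. Bond orders are Wiberg bond orders in the IAO basis, at B3LYP-D3(BJ)/def2-SVP. Where does C3-N8 stand against the two bonds at C9? C3-N8 is further along than C9-C3 at the transition state of the 4-pyridyl member, and C3-N8 is further along than C9-C5 at the transition state of the 4-pyridyl member. C3-N8 is further along than C9-C3 at the transition state of the cyclobutyl member, and at the transition state of the cyclobutyl member, C3-N8 is further along than C9-C5. I set the two saddle points side by side: the two members are about the same in the C9-C3 distance, the C9-C5 distance, the C3-N8 distance, the share of its change in bond order that C9-C3 has made, the share of its change in bond order that C9-C5 has made and the share of its change in bond order that C3-N8 has made, all at the transition state.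

Where does the step end? In the calculation, the reaction energy in electronic energy between the separate, relaxed molecules of the two sides at ωB97M-V/def2-TZVP//B3LYP-D3(BJ)/def2-SVP in the gas phase for the cyclobutyl member, -32.3 kcal/mol, and that for the 4-pyridyl member, -31.8 kcal/mol, are about the same. I close with one more pair of barriers. The barrier in electronic energy above the reactant at its lowest located minimum at B3LYP-D3(BJ)/def2-SVP in the gas phase for the cyclobutyl member, 43.6 kcal/mol, and that for the 4-pyridyl member, 44.2 kcal/mol, are about the same.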